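Take the drawing first: `C[C@H](N[C:1](=O)[C:7]1([C:5]#N)[CH2:4][CH2:2][CH2:6][CH2:3][CH2:8]1)c1ccc(Cl)cc1`. You asked what it costs this ring to leave its chair, and the walk to it starts at the far end. Begin at the methyl group on the stereocentre, which also carries the chlorophenyl ring. The nitrogen on that stereocentre leads to the amide carbon C1, and C1 is bonded to C7, a quaternary ring carbon that also carries the nitrile carbon C5. From C7 the saturated ring runs through the methylene groups and back again, and that ring, C7-C8-C3-C6-C2-C4, is the moving part. The step is a cyclohexane ring passing out of its chair. C1 on C7 is axial and C5 on C7 is equatorial in the starting chair. Both geometries and energies come from OrbMol v2 (a neural network potential). A chair with an axial group need not be the lower of the ring's two chairs.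

The forecaster, given only the drawing and the motion, began from plain cyclohexane, as C8, C3, C6, C2 and C4 are simple methylene groups and only C7 perturbs the ring. It judged the amide carbon the worse occupant of the axial site at C7, for the flat amide group pressed on the axial hydrogens at C2 and C3 across the ring, where the slim linear nitrile would have sat easily. The starting chair therefore looked somewhat strained already. Leaving it let C7 swing towards an isoclinal position and ease those contacts, which ought to bring both the top of the barrier and the end of the step a little below their values in the parent ring. Against that, the forecaster weighed the resistance of the quaternary centre to flattening and the eclipsing of its substituents with neighbouring hydrogens, but it took this to offset only part of the relief, as the path could put the flattening away from C7. It let the arylethyl side chain rotate along and any contact between the amide hydrogen and the nitrile persist unchanged. It committed to a barrier slightly under the parent value and a modestly reduced end energy.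

A chair stands at the start and a twist-boat at the end. The measure is gas-phase electronic energy, from the first minimum, unless said otherwise. The answer to your question is a 9.4 kcal/mol barrier in electronic energy. The barrier belongs to a single initial conformer. The forecast of 9.8 kcal/mol for the barrier in electronic energy came out 0.4 kcal/mol too high. The step ends 3.2 kcal/mol above its start in electronic energy. On the end minus the start in electronic energy the forecaster offered 4.6 kcal/mol, which is 1.4 kcal/mol too high. The same profile gives 6.2 kcal/mol in electronic energy for the reverse step. Adding thermal terms gives 9.6 kcal/mol as the free energy of activation at 298 K (low modes treated after Grimme). The free energy of the step at 298 K comes to 3.1 kcal/mol. The potential aims to copy ωB97M-V in def2-TZVPD. At the top of the barrier the total pucker of the ring comes to 0.58 Å; it is 0.56 Å in the chair and 0.79 Å in the twist-boat. Other ways out of this chair, and the other chair, were not computed.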